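A: Start from the drawing: `C[CH2:7][C:5]1([Se@:8](C)=[O:9])CCCCC1>>C[CH:7]=[C:5]1CCCCC1.C[Se:8][OH:9]`. C5 is a ring carbon with two substituents outside the ring. One of them is Se8, the other an ethyl group. The ring in the drawing has six carbons.

B: Stay with Se8 for a moment and name what it carries.

A: Se8 carries C5, a methyl group and O9, and O9 is drawn with a double bond to Se8.

B: Now the neighbour of C5.

A: That is C7, the methylene carbon of the ethyl group. C7 carries the terminal methyl group, and H7 is one of its two hydrogens.

B: Then list what the drawing asks to change.

A: H7-O9 forms, while H7-C7 and C5-Se8 break: one new bond and two lost ones. C7-C5 rises to a double bond, and Se8-O9 drops to a single bond. On the right stand `CC=C1CCCCC1` and `C[Se]O`.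

B: So the selenium unit leaves C5 and carries H7 away on O9.

A: Yes, that is the drawn change. The second product is small, with one selenium, one methyl group and one hydroxyl group.

A: As drawn, from left to right, this step is a selenoxide syn elimination.

B: Good. Walk the path then, with the conventions in front.

A: Unless something else is named, an energy here is an electronic energy at B3LYP-D3(BJ)/def2-SVP in the gas phase and a barrier is counted from the minimum at the reactant end of the path. Also, the charges are IAO charges and the bond orders are of Wiberg's kind, in the IAO basis. The bonds to watch are H7-O9, H7-C7 and C5-Se8. 2% of the way along the stretch of the path in which the bonds change, the electronic energy at B3LYP-D3(BJ)/def2-SVP in the gas phase lies 3.0 kcal/mol above the minimum at the reactant end of the path; H7-O9 measures 2.04 Å (bond order 0.05), H7-C7 measures 1.11 Å (0.89), C5-Se8 measures 2.18 Å (0.73).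

B: Where does the transition state lie?

A: The transition state comes at 54% of the stretch of the path in which the bonds change. Read H7 and Se8 again: 54% of the way along the stretch of the path in which the bonds change, the electronic energy at B3LYP-D3(BJ)/def2-SVP in the gas phase lies 15.3 kcal/mol above the minimum at the reactant end of the path; H7-O9 measures 1.33 Å (bond order 0.36), H7-C7 measures 1.29 Å (0.53), C5-Se8 measures 2.56 Å (0.40).

B: How high is that climb?

A: The climb comes out as a 15.3 kcal/mol barrier at B3LYP-D3(BJ)/def2-SVP in the gas phase, in electronic energy, above the minimum at the reactant end of the path. Beside it stands a 23.2 kcal/mol barrier at ωB97M-V/def2-TZVP//B3LYP-D3(BJ)/def2-SVP in the gas phase, in electronic energy, above the minimum at the reactant end of the path.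

B: How far have the bond changes come there?

A: Judged by how far the bond changes have come at the transition state, 46% on average (under 40% early, over 60% late), the transition state is central; the per cent of the stretch says where it lies on the way, which is another measure.

B: Do the bonds on H7 change together or one after the other?

A: Along the path H7-C7 and H7-O9 change together.

B: And C5-Se8 at the transition state?

A: At the transition state, C5-Se8 and H7-C7 are about equally far along.

B: Go on.

A: The path goes on beyond the point at 54% of the stretch of the path in which the bonds change: the energy there is still 26.2 kcal/mol above the minimum at the product end of the path. For the whole step the calculation gives a reaction energy of -10.9 kcal/mol at B3LYP-D3(BJ)/def2-SVP in the gas phase, in electronic energy, between the minima at the two ends of the path.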